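`CO[C:8](=[CH2:1])[O:6][CH2:9][C:3]#[C:2]c1ccc(Br)cc1`

Six atoms make up the ring in which the bonds change at the saddle point: C1, C8, O6, C9, C3 and C2. The reaction as drawn is `CO[C:8](=[CH2:1])[O:6][CH2:9][C:3]#[C:2]c1ccc(Br)cc1>>CO[C:8]([CH2:1][C:2](c1ccc(Br)cc1)=[C:3]=[CH2:9])=[O:6]`. In `[CH2:1]=[C:8](OC)[O:6][CH2:9][C:3]#[C:2]c1ccc(Br)cc1` a chain runs from the methylene end C1 through C8, which carries the methoxy group, and through O6 to C9, and on through the triple bond C3-C2 to the bromine-bearing benzene ring on C2. The step drawn here, read from left to right, is a propargyl Claisen-type [3,3]-sigmatropic rearrangement to an allene.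

Which bonds change? C1-C2 forms and O6-C9 breaks. C8-O6 rises to a double bond and C1-C8 drops to a single bond, and the ester group of `[CH2:9]=[C:3]=[C:2]([CH2:1][C:8](=[O:6])OC)c1ccc(Br)cc1` stands complete. C9-C3 rises to a double bond and C3-C2 drops to a double bond: C2, C3 and C9 are the allene of the product.

Where do the structures come from? The saddle point and the minima on both sides were optimised at B3LYP-D3(BJ)/def2-SVP, and each of the other levels in this text is a single point on those structures.

How high is the barrier at the level of the geometry, and what is the reaction energy? Unless the sentence names something else, read every energy as electronic energy at B3LYP-D3(BJ)/def2-SVP in the gas phase and every barrier as measured from the reactant at its lowest located minimum. The calculation gives a barrier that comes to 20.6 kcal/mol in electronic energy above the reactant at its lowest located minimum at B3LYP-D3(BJ)/def2-SVP in the gas phase. Beside it stands a reaction energy of -41.0 kcal/mol in electronic energy between the reactant and the product, each at its lowest located minimum at B3LYP-D3(BJ)/def2-SVP in the gas phase.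

What does B3LYP-D3(BJ)/def2-TZVP make of these structures? This single point returns a barrier that comes to 19.7 kcal/mol in electronic energy above the reactant at its lowest located minimum at B3LYP-D3(BJ)/def2-TZVP//B3LYP-D3(BJ)/def2-SVP in the gas phase. The whole step comes out with a reaction energy of -40.0 kcal/mol in electronic energy between the reactant and the product, each at its lowest located minimum at B3LYP-D3(BJ)/def2-TZVP//B3LYP-D3(BJ)/def2-SVP in the gas phase. From B3LYP-D3(BJ)/def2-SVP to B3LYP-D3(BJ)/def2-TZVP//B3LYP-D3(BJ)/def2-SVP the barrier, counted from the reactant at its lowest located minimum, moves by 0.9 kcal/mol: the two values count as about the same; both barriers are in electronic energy in the gas phase.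

Which numbers belong to B3LYP/6-31G(d)? Its single point yields a barrier that comes to 22.0 kcal/mol in electronic energy above the reactant at its lowest located minimum at B3LYP/6-31G(d)//B3LYP-D3(BJ)/def2-SVP in the gas phase. For the whole step there is a reaction energy of -39.1 kcal/mol in electronic energy between the reactant and the product, each at its lowest located minimum at B3LYP/6-31G(d)//B3LYP-D3(BJ)/def2-SVP in the gas phase. From B3LYP-D3(BJ)/def2-SVP to B3LYP/6-31G(d)//B3LYP-D3(BJ)/def2-SVP the barrier, counted from the reactant at its lowest located minimum, rises by 1.4 kcal/mol; both barriers are in electronic energy in the gas phase.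

What does M06-2X/6-31G(d) give? The same structures now carry a barrier that comes to 25.4 kcal/mol in electronic energy above the reactant at its lowest located minimum at M06-2X/6-31G(d)//B3LYP-D3(BJ)/def2-SVP in the gas phase. The step as a whole has a reaction energy of -39.1 kcal/mol in electronic energy between the reactant and the product, each at its lowest located minimum at M06-2X/6-31G(d)//B3LYP-D3(BJ)/def2-SVP in the gas phase. From B3LYP-D3(BJ)/def2-SVP to M06-2X/6-31G(d)//B3LYP-D3(BJ)/def2-SVP the barrier, counted from the reactant at its lowest located minimum, rises by 4.8 kcal/mol; both barriers are in electronic energy in the gas phase.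

What does PBE0-D3(BJ)/def2-TZVP give? Its single point comes with a barrier that comes to 21.9 kcal/mol in electronic energy above the reactant at its lowest located minimum at PBE0-D3(BJ)/def2-TZVP//B3LYP-D3(BJ)/def2-SVP in the gas phase. For the whole step it returns a reaction energy of -40.9 kcal/mol in electronic energy between the reactant and the product, each at its lowest located minimum at PBE0-D3(BJ)/def2-TZVP//B3LYP-D3(BJ)/def2-SVP in the gas phase. From B3LYP-D3(BJ)/def2-SVP to PBE0-D3(BJ)/def2-TZVP//B3LYP-D3(BJ)/def2-SVP the barrier, counted from the reactant at its lowest located minimum, rises by 1.3 kcal/mol; both barriers are in electronic energy in the gas phase.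

And what of ωB97X-D/def2-TZVP? The saddle point there stands at a barrier that comes to 25.9 kcal/mol in electronic energy above the reactant at its lowest located minimum at ωB97X-D/def2-TZVP//B3LYP-D3(BJ)/def2-SVP in the gas phase. The whole step carries a reaction energy of -40.4 kcal/mol in electronic energy between the reactant and the product, each at its lowest located minimum at ωB97X-D/def2-TZVP//B3LYP-D3(BJ)/def2-SVP in the gas phase. From B3LYP-D3(BJ)/def2-SVP to ωB97X-D/def2-TZVP//B3LYP-D3(BJ)/def2-SVP the barrier, counted from the reactant at its lowest located minimum, rises by 5.3 kcal/mol; both barriers are in electronic energy in the gas phase.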